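`[H]/N=[CH:2]\[C:8](C)(C)[C:5](C)=O`

Let us put the bond changes on the board. C5-H2 forms. C2-H2 breaks, and C8-C5 breaks. C8-C2 rises to a double bond. The reactant is `[H]/N=[CH:2]\[C:8](C)(C)[C:5](C)=O`, and what leaves the step are two molecules, `C[C:8](C)=[C:2]=N` and `C[CH:5]=O`.

We read the connectivity next. C2 is the imine carbon, and it carries H2. C8 is the quaternary carbon beside it, bearing two methyl groups. C5 is the carbonyl carbon of the acetyl group, attached to C8. The hydrogen has to travel from C2 to C5, and C5 has to let go of C8. The atoms involved are C2, H2, C5 and C8, and at the transition state the reacting atoms form a ring of four atoms.

That leaves us with several questions. Does the hydrogen leave C2 and arrive at C5 in one motion, or is there a gap between the two events? Where does the carbon-carbon cleavage come in relation to the hydrogen transfer? Where on the path does the transition state lie? How high is the barrier?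

We need two conventions on the board. For the bonding, by bond order is meant the Wiberg bond order in the IAO basis. For the energies, barriers are counted from the minimum at the reactant end of the path; unless something else is named they are given in electronic energy, in the gas phase, at B3LYP-D3(BJ)/def2-SVP.

We start at the reactant end and look at where H2 stands between its two carbons, and at the link from C8 to the acetyl carbon. In the calculation, at 3% of the stretch of the path in which the bonds change the electronic energy at B3LYP-D3(BJ)/def2-SVP in the gas phase is 31.6 kcal/mol above the minimum at the reactant end of the path, with C5-H2 at 1.90 Å (bond order 0.04), C2-H2 at 1.12 Å (0.86), C8-C5 at 1.62 Å (0.86).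

Now the hydrogen itself. We ask about its old bond and its new bond as a pair, and the computed path says that along the path C2-H2 and C5-H2 change together. The crossing points can be placed: C2-H2 is half changed at 29% of the stretch of the path in which the bonds change, and C5-H2 is half changed at 32% of that stretch.

The next thing to ask about is the carbon-carbon bond. As for the sequence, along the path C2-H2 changes before C8-C5, and along the path C8-C5 lags behind C5-H2. Its own crossing point is located too: C8-C5 is half changed at 59% of the stretch of the path in which the bonds change.

Does that make two separate events with a pause in between? On this the calculation is plain: along the path the bonds change in one stage.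

Where is the top? We find that the transition state lies at 41% of the stretch of the path in which the bonds change. There we look at all three bonds again, with H2 between C2 and C5: at 41% of the stretch of the path in which the bonds change the electronic energy at B3LYP-D3(BJ)/def2-SVP in the gas phase is 80.4 kcal/mol above the minimum at the reactant end of the path, with C5-H2 at 1.26 Å (bond order 0.64), C2-H2 at 1.77 Å (0.18), C8-C5 at 1.71 Å (0.70). The same geometry also lets us weigh the bonds against one another: at the transition state, C2-H2 is further along than C8-C5, and at the transition state, C8-C5 is less advanced than C5-H2. Judged by how far the bond changes have come, the transition state is central.

For the height, the path itself has a barrier in electronic energy above the minimum at the reactant end of the path at B3LYP-D3(BJ)/def2-SVP in the gas phase that comes to 80.4 kcal/mol. Single points on the same geometries yield a barrier in electronic energy above the minimum at the reactant end of the path at ωB97M-V/def2-TZVP//B3LYP-D3(BJ)/def2-SVP in the gas phase that comes to 85.6 kcal/mol.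

What remains is the product end of the stretch. Here the things to look at are the distance of H2 from C2, its bond to C5, and the gap opening between C8 and C5 as the two fragments part: at 100% of the stretch of the path in which the bonds change the electronic energy at B3LYP-D3(BJ)/def2-SVP in the gas phase is 41.9 kcal/mol above the minimum at the reactant end of the path, with C5-H2 at 1.13 Å (bond order 0.89), C2-H2 at 2.35 Å (0.00), C8-C5 at 2.26 Å (0.14).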